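I read this path the way I read a reaction scheme, from the left. At the reactant end there are two neutral molecules, drawn on the left of this line, with the sulfonium salt and the chloride ion on the right: `CCOC(=O)C[S:9]C.C1CC1[CH2:6][Cl:8]>>CCOC(=O)C[S@@+:9](C)[CH2:6]C1CC1.[Cl-:8]`. As drawn, from left to right, this step is a bimolecular alkylation of a sulfide by an alkyl halide to a sulfonium salt.

Take the sulfide. S9 holds two carbon groups: a plain methyl group, and a methylene that carries the ethyl ester group. Now the chloride. C6 is a methylene carbon with two neighbours apart from its hydrogens: Cl8 and one carbon of a ring. The ring in this molecule has three carbon atoms, and it is the same ring on both sides of the arrow.

Comparing left and right, two bonds differ. S9-C6 forms and C6-Cl8 breaks. Sulfur ends up with three carbon groups and a formal positive charge, and the chlorine leaves as a chloride ion with a formal negative charge. The ester group, the ethyl group and the methyl group on sulfur appear unchanged on the right.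

Unless something else is named, an energy here is an electronic energy at B3LYP-D3(BJ)/ma-def2-SVP (with p functions on hydrogen) in a conductor-like polarizable continuum model of acetonitrile, and a barrier is counted from the complex of the two partners; the geometries were optimised in that medium too. The bond orders are of Wiberg's kind, in the IAO basis.

The reacting atoms are S9, C6 and Cl8, and two distances among them need watching. How long are S9-C6 and C6-Cl8 near the opening of the stretch in which they change, what are their bond orders there, and where does the energy stand? In the calculation, 3% into the stretch of the path in which the bonds change, the electronic energy at B3LYP-D3(BJ)/ma-def2-SVP (with p functions on hydrogen) in a conductor-like polarizable continuum model of acetonitrile stands at 5.1 kcal/mol above the complex of the two partners; S9-C6 is 3.09 Å long (bond order 0.03), C6-Cl8 is 1.99 Å long (0.83).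

The atom to keep in view now is C6, the carbon that carries both changing bonds. Where does the transition state lie? The transition state lies at 50% of the stretch of the path in which the bonds change. What do S9-C6 and C6-Cl8 look like at that place? On the computed path, 50% into the stretch of the path in which the bonds change, the electronic energy at B3LYP-D3(BJ)/ma-def2-SVP (with p functions on hydrogen) in a conductor-like polarizable continuum model of acetonitrile stands at 14.9 kcal/mol above the complex of the two partners; S9-C6 is 2.61 Å long (bond order 0.30), C6-Cl8 is 2.58 Å long (0.30). How far have the bond changes come overall at that transition state? Judged by how far the bond changes have come at the transition state, 50% on average (under 40% early, over 60% late), the transition state is central; the per cent of the stretch says where it lies on the way, which is another measure. And how high is the climb to it? The calculation finds a 14.9 kcal/mol barrier in electronic energy above the complex of the two partners at B3LYP-D3(BJ)/ma-def2-SVP (with p functions on hydrogen) in a conductor-like polarizable continuum model of acetonitrile. Beside it stands a 24.2 kcal/mol barrier in electronic energy above the complex of the two partners at ωB97M-V/def2-TZVP//B3LYP-D3(BJ)/ma-def2-SVP (with p functions on hydrogen) in a conductor-like polarizable continuum model of acetonitrile.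

Along the path the bonds change in one stage. S9 and Cl8 are the atoms to watch on the other side of the transition state, each measured from C6. Then, 77% into the stretch of the path in which the bonds change, the electronic energy at B3LYP-D3(BJ)/ma-def2-SVP (with p functions on hydrogen) in a conductor-like polarizable continuum model of acetonitrile stands at 11.3 kcal/mol above the complex of the two partners; S9-C6 is 2.27 Å long (bond order 0.63), C6-Cl8 is 2.89 Å long (0.09).

The point at 77% of that stretch is not the path's end: its energy stands 17.7 kcal/mol above the minimum at the product end of the path. The calculation gives a reaction energy in electronic energy between the minima at the two ends of the path at B3LYP-D3(BJ)/ma-def2-SVP (with p functions on hydrogen) in a conductor-like polarizable continuum model of acetonitrile that comes to -6.4 kcal/mol.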